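Look at the left side of `C[N:2]([SiH3:3])[C:7](C1CCCC1)=[O:5]>>C/[N:2]=[C:7](\C1CCCC1)[O:5][SiH3:3]`: N2 carries a methyl group and the silyl group, with Si3 bonded to it, and C7 carries a cyclopentyl ring and a double bond to O5. What has to change? Si3-N2 breaks and Si3-O5 forms, while N2-C7 rises to a double bond and C7-O5 drops to a single bond. As drawn, from left to right, this step is a 1,3-shift of a silyl group from nitrogen to oxygen.

What would you predict from the drawing alone? The forecaster pictured silicon bound to nitrogen and oxygen at once on its way across. The forecaster reasoned that silicon would expand its coordination with ease and that the oxygen would stand close by as a good donor. It reasoned that this ease would offset the cost of the cyclic arrangement. The forecaster reasoned that the step would trade a silicon-nitrogen bond for a stronger silicon-oxygen bond. It expected the new carbon-nitrogen double bond to come at the cost of the carbon-oxygen double bond and the amide conjugation. It thought the gain at silicon would outweigh that loss, so the step should run downhill.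

Now for the calculation. Throughout what follows, the level is ωB97M-V/def2-TZVP//B3LYP-D3(BJ)/def2-SVP in the gas phase and the energies are given in electronic energy, unless something else is named; a barrier is counted from the reactant at its lowest located minimum. How high is the climb? The calculation gives the step an 11.3 kcal/mol barrier in electronic energy above the reactant at its lowest located minimum at ωB97M-V/def2-TZVP//B3LYP-D3(BJ)/def2-SVP in the gas phase. The blind forecast of 23.0 kcal/mol for the barrier in electronic energy above the reactant at its lowest located minimum at ωB97M-V/def2-TZVP//B3LYP-D3(BJ)/def2-SVP in the gas phase came out 11.7 kcal/mol too high.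

Now change the kind of energy, and watch the same saddle point. Next on the ladder comes a 10.6 kcal/mol barrier in electronic energy with zero-point energy above the reactant at its lowest located minimum at ωB97M-V/def2-TZVP//B3LYP-D3(BJ)/def2-SVP in the gas phase. After that stands a 10.4 kcal/mol barrier in enthalpy above the reactant at its lowest located minimum at ωB97M-V/def2-TZVP//B3LYP-D3(BJ)/def2-SVP in the gas phase. What is the free energy of activation? It is the height that enters a rate expression, the climb to the saddle point with the thermal terms counted in. The first such figure is a 10.3 kcal/mol barrier in free energy (harmonic, 1 atm) above the reactant at its lowest located minimum at ωB97M-V/def2-TZVP//B3LYP-D3(BJ)/def2-SVP in the gas phase. On the other standard state you read a 10.3 kcal/mol barrier in free energy (harmonic, 1 M) above the reactant at its lowest located minimum at ωB97M-V/def2-TZVP//B3LYP-D3(BJ)/def2-SVP in the gas phase. The low-mode treatment brings a 10.6 kcal/mol barrier in free energy (low modes after Grimme, 1 atm) above the reactant at its lowest located minimum at ωB97M-V/def2-TZVP//B3LYP-D3(BJ)/def2-SVP in the gas phase. The last in the row is a 10.6 kcal/mol barrier in free energy (low modes after Grimme, 1 M) above the reactant at its lowest located minimum at ωB97M-V/def2-TZVP//B3LYP-D3(BJ)/def2-SVP in the gas phase.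

What about the level of theory? Keep the same geometries and put the question to other levels. The barrier in electronic energy above the reactant at its lowest located minimum in the gas phase, always with the saddle point and the minima on both sides as optimised at B3LYP-D3(BJ)/def2-SVP, comes to 13.6 kcal/mol at B3LYP-D3(BJ)/def2-SVP, 12.5 kcal/mol at M06-2X/def2-TZVP, 14.7 kcal/mol at ωB97X-D/6-311+G(d,p), 12.4 kcal/mol at ωB97X-D/def2-TZVP and 11.3 kcal/mol at ωB97M-V/def2-TZVP. How far does each one move from the level of the geometries? Set against B3LYP-D3(BJ)/def2-SVP, M06-2X/def2-TZVP//B3LYP-D3(BJ)/def2-SVP lowers the barrier, counted from the reactant at its lowest located minimum, by 1.1 kcal/mol, both in electronic energy in the gas phase. Set against B3LYP-D3(BJ)/def2-SVP, ωB97X-D/def2-TZVP//B3LYP-D3(BJ)/def2-SVP lowers the barrier, counted from the reactant at its lowest located minimum, by 1.2 kcal/mol, both in electronic energy in the gas phase. And the third? Set against B3LYP-D3(BJ)/def2-SVP, ωB97X-D/6-311+G(d,p)//B3LYP-D3(BJ)/def2-SVP raises the barrier, counted from the reactant at its lowest located minimum, by 1.1 kcal/mol, both in electronic energy in the gas phase.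

Where does the step lead? The path ends with a reaction energy in electronic energy between the minima at the two ends of the path at ωB97M-V/def2-TZVP//B3LYP-D3(BJ)/def2-SVP in the gas phase that comes to 4.3 kcal/mol. The calculation also shows a reaction energy in electronic energy between the separate, relaxed molecules of the two sides at ωB97M-V/def2-TZVP//B3LYP-D3(BJ)/def2-SVP in the gas phase that comes to 4.3 kcal/mol. You also find a reaction energy in electronic energy between the minima at the two ends of the path at B3LYP-D3(BJ)/def2-SVP in the gas phase that comes to 5.8 kcal/mol. On the energy of the reaction, the blind forecast of -5.0 kcal/mol for the reaction energy in electronic energy between the separate, relaxed molecules of the two sides at ωB97M-V/def2-TZVP//B3LYP-D3(BJ)/def2-SVP in the gas phase came out 9.3 kcal/mol too low.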